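In the step `C/[C:6](N)=[N:4]\[CH:2](N)[N:3](C)N>>C[C:6](N)(/[N:4]=[CH:2]/N)[N:3](C)N`, C6 carries a methyl group and an amino group, C2 carries a hydrogen and an amino group, and N3 carries a methyl group and an amino group. The steps classed with this one are steps that start from one molecule, taken from a public data set and computed anew; they share one pattern of bonds with it: a carbon-nitrogen bond forms, a carbon-nitrogen bond breaks, a carbon-nitrogen single bond becomes a double bond and a carbon-nitrogen double bond becomes a single bond. In the steps of one class the same bonds change and the same ones share an atom; the members have at most 10 non-hydrogen atoms. The reactant is a single open-chain molecule in which C6 is double-bonded to N4, N4 is single-bonded to C2, and C2 is single-bonded to N3. C6 and N4, with the amino group on C6, make up an amidine unit. C2 is a saturated carbon bound to three nitrogens: N3, N4 and the nitrogen of its amino group. N4 bears no hydrogen, and its two neighbours are C6 and C2. N3 is a hydrazine nitrogen, bound to the nitrogen of its amino group. In the step, N3 changes its carbon partner from C2 to C6: C2-N3 breaks and N3-C6 forms. C6-N4 drops to a single bond, and C2-N4 rises to a double bond. At the saddle point, C2, N3, C6 and N4 form a ring of four atoms. In the product, C6 is a saturated carbon bearing a methyl group, an amino group, N3 and N4, and the new double bond joins N4 to C2. Counted from the minimum at the reactant end of the path: electronic energies, gas phase, geometries from B3LYP-D3(BJ)/def2-SVP throughout. +7.7 kcal/mol: by so much this step's barrier moves from B3LYP-D3(BJ)/def2-SVP, 42.7 kcal/mol, to ωB97M-V/def2-TZVP, 50.4 kcal/mol. Eight of ten of the 116 steps of its class computed alike show a move between -3.4 kcal/mol and +0.4 kcal/mol, with a median of -1.3 kcal/mol: this step lies over the upper end of that span. A median move of -1.3 kcal/mol is less than the scatter around it: the allowance counts for more than the median; the barrier at ωB97M-V/def2-TZVP of a next step computed alike is estimated by its barrier at B3LYP-D3(BJ)/def2-SVP with the class's median added, give or take 2.1 kcal/mol: it held in eight of ten or more of these steps. Left as it stands, this step's 42.7 kcal/mol at B3LYP-D3(BJ)/def2-SVP lies 7.7 kcal/mol from its barrier at ωB97M-V/def2-TZVP; with the median added the sum reads 41.4 kcal/mol and misses by 9.0 kcal/mol: outside the allowance; here the barrier at B3LYP-D3(BJ)/def2-SVP taken as it is lies nearer than the sum. The 116 steps counted include this step.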